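Notes to self on this one. What the forecaster could see: the drawn structures, which bonds change, the level, the medium and what was being asked. What it could not see: any number from the calculation. The step as drawn is `CCOC(=O)[C:7]#[N+:2][O-:4].FC(F)(F)[C:5]#[CH:9]>>CCOC(=O)[c:7]1[n:2][o:4][c:5](C(F)(F)F)[cH:9]1`.

The step drawn here, read from left to right, is a 1,3-dipolar cycloaddition of a nitrile oxide to an alkyne.

Partner A is `CCOC(=O)[C:7]#[N+:2][O-:4]`, which bears N2, O4 and C7, and partner B is `[CH:9]#[C:5]C(F)(F)F`, which bears C5 and C9. Reading the drawing: C7 carries the ester group, and N2 links C7 to O4. C5 carries the trifluoromethyl group, and C9 carries the hydrogen. C7-C9 and O4-C5 are the two bonds that form, and they close a five-membered ring.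

Now the forecaster's line of thought. The forecaster reasoned that both partners would be electron-poor, with the ester group and the trifluoromethyl group pulling their orbitals down. The frontier-orbital match should then be unfavourable in either direction. The forecaster thought that a linear dipole and a large driving force toward the product would keep the climb in check. It guessed one figure for the barrier above the complex of the two partners.

For the geometry, the forecaster mistook the carbon end of the dipole for the more nucleophilic terminus, which in a nitrile oxide is the oxygen. C9 should be the more electrophilic end of the alkyne. It expected C7-C9 to be the tighter contact at the transition state. The oxygen should stay further out on O4-C5, since it would be approaching the carbon with the trifluoromethyl group. It guessed a length for each contact. The forecaster concluded that the transition state should be early. The pull toward the product should push the saddle to the reactant side, with long new bonds and a triple bond only slightly bent.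

Now the calculation, starting with the energies. Energies are given in electronic energy at ωB97M-V/def2-TZVP//B3LYP-D3(BJ)/def2-SVP in the gas phase and a barrier is counted from the complex of the two partners, unless something else is named. The path runs in one stage. Over the whole step the calculation gives a reaction energy of -85.7 kcal/mol at ωB97M-V/def2-TZVP//B3LYP-D3(BJ)/def2-SVP in the gas phase, in electronic energy, between the minima at the two ends of the path. One figure for the climb is a 6.4 kcal/mol barrier at B3LYP-D3(BJ)/def2-SVP in the gas phase, in electronic energy, above the separated molecules. The figure to note down here is a 13.8 kcal/mol barrier at ωB97M-V/def2-TZVP//B3LYP-D3(BJ)/def2-SVP in the gas phase, in electronic energy, above the complex of the two partners. The blind forecast of 14.0 kcal/mol for the barrier in electronic energy above the complex of the two partners at ωB97M-V/def2-TZVP//B3LYP-D3(BJ)/def2-SVP in the gas phase proved 0.2 kcal/mol too high, which counts as a hit.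

What goes into that climb? The electronic distortion energy of partner B at B3LYP-D3(BJ)/def2-SVP in the gas phase, 4.5 kcal/mol, is smaller than that of partner A, 14.4 kcal/mol. Against that cost stands an electronic interaction energy of -12.4 kcal/mol between the two distorted partners at the transition state at B3LYP-D3(BJ)/def2-SVP in the gas phase.

On to the frontier orbitals. Partner A has the HOMO of partner A at -7.6 eV at B3LYP-D3(BJ)/def2-SVP and the LUMO of partner A at -1.8 eV at B3LYP-D3(BJ)/def2-SVP. Partner B has the HOMO of partner B at -8.9 eV at B3LYP-D3(BJ)/def2-SVP and the LUMO of partner B at -0.3 eV at B3LYP-D3(BJ)/def2-SVP. The gap from the HOMO of partner B to the LUMO of partner A at B3LYP-D3(BJ)/def2-SVP, 7.0 eV, is smaller than the gap from the HOMO of partner A to the LUMO of partner B at B3LYP-D3(BJ)/def2-SVP, 7.3 eV.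

Next, the two new contacts, each measured against its final value. The product end has C7-C9 at 1.43 Å at the product end of the path, and the saddle point has C7-C9 at 2.19 Å at the transition state. The forecast of 2.22 Å for C7-C9 proved 0.03 Å too long, which counts as a hit.

Same exercise for the oxygen contact. The product end has O4-C5 at 1.34 Å at the product end of the path, and the saddle point has O4-C5 at 2.41 Å at the transition state. For this second contact, the forecast of 2.50 Å for O4-C5 proved 0.09 Å too long, which counts as a hit.

Lengths alone leave out the electrons, so bond orders and charges come next. Bond orders are Wiberg bond orders in the IAO basis and charges are IAO charges, at B3LYP-D3(BJ)/def2-SVP. The bond order of O4-C5 at the transition state, 0.17, is smaller than that of C7-C9, 0.27. Inside the partners, the optimised structure has an N2-O4 bond order of 1.50 at the transition state, a C7-N2 bond order of 2.07 and a C9-C5 bond order of 2.63.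

As for charge, partner A has given up 0.03 e of charge at the transition state, and partner B has taken up 0.03 e of charge at the transition state. On partner A, the calculation has C7 with a charge of -0.06 e at the reactant end of the path and O4 with a charge of -0.30 e. The saddle point then has C7 with a charge of -0.02 e at the transition state and O4 with a charge of -0.25 e.

Last question: how far along the path does the saddle point stand? Along the path C7-C9 changes before O4-C5. C7-C9 has made 21% of its change in bond order at the transition state, and O4-C5 has made 14% of its change in bond order. On average the two forming bonds stand at 18% of their change in bond order. On the look of the saddle point, the blind forecast that the transition state would be early holds: this is an early transition state.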